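`N[c:4]1[n:3][cH:2][nH:6][c:9]1N`

The bonds that change in this step lie in a ring of five atoms, C2, N3, C4, C9 and N6, and at the saddle point the reacting atoms still form that ring. The reactant `N[c:4]1[n:3][cH:2][nH:6][c:9]1N` is a five-membered heterocycle in which C4 and C9 each carry an amino group, N6 carries a hydrogen, and C2 carries the only ring hydrogen bound to carbon. The product `[H]/[N:6]=[C:9](\N)[C:4](N)=[N+:3]=[CH-:2]` is an open chain. As drawn, one bond is cut: N6-C2 breaks. In the product N6 is an imine nitrogen that keeps its hydrogen. N6-C9 and N3-C4 rise to double bonds, and C4-C9 drops to a single bond. At the other end of the chain N3 bears a formal positive charge and C2 a formal negative charge. C2-N3 is drawn double on both sides of the arrow. The whole reaction is `N[c:4]1[n:3][cH:2][nH:6][c:9]1N>>[H]/[N:6]=[C:9](\N)[C:4](N)=[N+:3]=[CH-:2]`.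

A ring opening that leaves formal charges on two adjacent atoms raises a plain question. How high is the barrier, and how does the number depend on the level at which it is evaluated? The saddle point and the minima on both sides of it were optimised at B3LYP-D3(BJ)/def2-SVP, and every other level enters as a single point on those geometries. On conventions, what follows is electronic energy at B3LYP-D3(BJ)/def2-SVP in the gas phase wherever nothing else is named, with each barrier counted from the minimum at the reactant end of the path.

At the level of the geometries the calculation gives a barrier of 55.7 kcal/mol in electronic energy above the minimum at the reactant end of the path at B3LYP-D3(BJ)/def2-SVP in the gas phase. Stripping the dispersion term from the same functional, the calculation gives a barrier of 56.2 kcal/mol in electronic energy above the minimum at the reactant end of the path at B3LYP/def2-SVP//B3LYP-D3(BJ)/def2-SVP in the gas phase. The second functional considered yields a barrier of 61.6 kcal/mol in electronic energy above the minimum at the reactant end of the path at M06-2X/def2-TZVP//B3LYP-D3(BJ)/def2-SVP in the gas phase. The third yields a barrier of 60.5 kcal/mol in electronic energy above the minimum at the reactant end of the path at ωB97M-V/def2-TZVP//B3LYP-D3(BJ)/def2-SVP in the gas phase.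

The reaction energies are taken in the same order of levels. The calculation gives a reaction energy of 52.4 kcal/mol in electronic energy between the minima at the two ends of the path at B3LYP-D3(BJ)/def2-SVP in the gas phase. Next comes a reaction energy of 52.4 kcal/mol in electronic energy between the minima at the two ends of the path at B3LYP/def2-SVP//B3LYP-D3(BJ)/def2-SVP in the gas phase. Then comes a reaction energy of 57.2 kcal/mol in electronic energy between the minima at the two ends of the path at M06-2X/def2-TZVP//B3LYP-D3(BJ)/def2-SVP in the gas phase, and finally a reaction energy of 57.7 kcal/mol in electronic energy between the minima at the two ends of the path at ωB97M-V/def2-TZVP//B3LYP-D3(BJ)/def2-SVP in the gas phase.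

What remains is the displacement of the barrier against the level of the geometries. As for the dispersion term, at B3LYP-D3(BJ)/def2-SVP, in electronic energy, the D3(BJ) dispersion term moves the barrier, counted from the minimum at the reactant end of the path, by 0.5 kcal/mol, which counts as about the same. For the second functional, going from B3LYP-D3(BJ)/def2-SVP to M06-2X/def2-TZVP//B3LYP-D3(BJ)/def2-SVP, in electronic energy in the gas phase, raises the barrier, counted from the minimum at the reactant end of the path, by 5.9 kcal/mol. For the third, going from B3LYP-D3(BJ)/def2-SVP to ωB97M-V/def2-TZVP//B3LYP-D3(BJ)/def2-SVP, in electronic energy in the gas phase, raises the barrier, counted from the minimum at the reactant end of the path, by 4.8 kcal/mol.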